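`C1CC12[CH:9]=[CH:4][CH:8]=[CH:2]2.N#C[CH:5]=[CH2:7]`

Six reacting atoms make up the ring in which the bonds change: C9, C4, C8 and C2 from one molecule, C5 and C7 from the other. What has to be known before anything else is what those two molecules are. The first, the same in every member, is `[CH:4]1=[CH:9]C2([CH:2]=[CH:8]1)CC2`: a five-membered ring with C9-C4 and C8-C2 as its double bonds, and a fifth ring carbon, bonded to C9 and to C2, that also belongs to a three-membered ring. The second is an alkene with a methylene end, C7, and a group on C5. For the cyano member the whole change is `C1CC12[CH:9]=[CH:4][CH:8]=[CH:2]2.N#C[CH:5]=[CH2:7]>>N#C[C@@H:5]1[C@@H:2]2C3(CC3)[C@@H:9]([CH:4]=[CH:8]2)[CH2:7]1`.

Which bonds change? C9-C7 forms and C2-C5 forms. C4-C8 rises to a double bond. C9-C4 drops to a single bond, C8-C2 drops to a single bond, and C7-C5 drops to a single bond.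

What differs from member to member? Only the group on C5, which sits directly on a reacting atom: the partners are `[CH2:7]=[CH:5]C#N`, `[CH2:7]=[CH:5]C(=O)OC`, `[CH2:7]=[CH:5][N+](=O)[O-]` and `[CH2:7]=[CH:5]C=O`. In the cyano, methoxycarbonyl and formyl members the atom bonded to C5 is a carbon; in the nitro member it is a nitrogen. The methoxycarbonyl and formyl members share a carbon-oxygen double bond at that carbon, and the cyano member has a carbon-nitrogen triple bond there.

Three questions stay open. How high is the barrier for each group? What else changes along with it? And how far has each new bond come at the transition state?

First the terms of every energy here: energies are given in electronic energy at ωB97M-V/def2-TZVP//B3LYP-D3(BJ)/def2-SVP in the gas phase, unless something else is named, and a barrier is counted from the separated molecules. The members are compared by their exo transition states, and the endo ones are left out. Take the cyano group beside the methoxycarbonyl group. In the calculation, the barrier in electronic energy above the separated molecules at ωB97M-V/def2-TZVP//B3LYP-D3(BJ)/def2-SVP in the gas phase for the cyano member, 14.9 kcal/mol, and that for the methoxycarbonyl member, 15.9 kcal/mol, are about the same. Now the nitro and formyl members side by side: the barrier in electronic energy above the separated molecules at ωB97M-V/def2-TZVP//B3LYP-D3(BJ)/def2-SVP in the gas phase for the formyl member, 15.7 kcal/mol, is higher than that for the nitro member, 13.9 kcal/mol. What separates the members across all four? Computed over the series, there is a range of 2.0 kcal/mol between the lowest and the highest value of the barrier in electronic energy above the separated molecules at ωB97M-V/def2-TZVP//B3LYP-D3(BJ)/def2-SVP in the gas phase in the series.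

Does the reaction energy change from member to member along with the barrier? For the two sides as drawn, in rising order of the reaction energy in electronic energy between the separate, relaxed molecules of the two sides at ωB97M-V/def2-TZVP//B3LYP-D3(BJ)/def2-SVP in the gas phase: the nitro member, -31.2 kcal/mol; the cyano member, -29.0 kcal/mol; the methoxycarbonyl member, -27.3 kcal/mol; the formyl member, -25.8 kcal/mol.

Next comes the transition state itself, and asking how far a bond has come needs a measure: by bond order is meant the Wiberg bond order in the IAO basis, at B3LYP-D3(BJ)/def2-SVP. Where on the path does the saddle point lie? The transition state is early in all four members.

What distance still separates the two atoms next to the group, C2 and C5? In rising order of the length of C2-C5 at the transition state: the cyano member, 2.38 Å, and the methoxycarbonyl member, 2.38 Å, and the nitro member, 2.38 Å, about the same; the formyl member, 2.50 Å.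

How evenly do the two new bonds change? In rising order of the synchronicity at the transition state: the formyl member, 0.68; the nitro member, 0.75, and the cyano member, 0.79, and the methoxycarbonyl member, 0.79, about the same.

What stands behind that figure for the formyl group? There, C9-C7 has covered 51% of the way to its product bond order at the transition state of the formyl member, while C2-C5 has covered 26% of the way to its product bond order. And the nitro group, the one member with nitrogen on C5? At the transition state of the nitro member, C9-C7 is further along than C2-C5. The methoxycarbonyl group needs the same check: C9-C7 is further along than C2-C5 at the transition state of the methoxycarbonyl member.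

Where do the two new bonds stand as a pair? On average the two forming bonds stand at 40% of their change in bond order at the transition state of the cyano member, and on average the two forming bonds stand at 38% of their change in bond order at the transition state of the formyl member.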